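In `[N-:2]=[N+:4]=[O:8].CCC[CH:7]=[CH2:3]>>CCC[C@H:7]1[N:2]=[N:4][O:8][CH2:3]1`, the alkene carbon C7 carries a propyl chain and one hydrogen, and its partner C3 is a methylene end with two hydrogens. The other reactant is a chain of three atoms: N2 is terminal and bears the negative formal charge, the middle atom N4 bears the positive one, and O8 is terminal and doubly bonded to N4. As drawn, from left to right, this step is a 1,3-dipolar cycloaddition of nitrous oxide to an alkene. The product side holds one molecule, `CCC[C@@H:7]1[CH2:3][O:8][N:4]=[N:2]1`, an uncharged ring of five atoms in the sequence C7, N2, N4, O8, C3. Two bonds form: O8-C3 joins the oxygen to the methylene end, and N2-C7 joins the terminal nitrogen to the carbon with the propyl chain. C3-C7 drops to a single bond, and O8-N4 drops to a single bond. The formal charges on N2 and N4 are gone. C7 is now a stereocentre, bearing the propyl chain, one hydrogen, N2 and C3. By reaction energy is meant the difference between the separate, relaxed molecules of the two sides; all energies are electronic energies in the gas phase; the geometries come from B3LYP-D3(BJ)/def2-SVP and stay the same at both levels. At M06-2X/def2-TZVP this step's reaction energy is -10.9 kcal/mol; at ωB97M-V/def2-TZVP it is -12.6 kcal/mol, a shift of -1.7 kcal/mol. Within the class, over 284 counted steps, shifts run from -2.9 kcal/mol to -1.8 kcal/mol in eight cases of ten, with a median of -2.3 kcal/mol; this step, one of those counted, lies over that span. On a further step of the class, the reaction energy at ωB97M-V/def2-TZVP is estimated as the one at M06-2X/def2-TZVP less 2.3 kcal/mol; 0.6 kcal/mol is the margin, that span's farthest reach from its median; such a margin covers the move from one level to the other and says nothing of the error left at the second. Applied to this step, the rule turns -10.9 kcal/mol into -13.2 kcal/mol (less 2.3 kcal/mol), against -12.6 kcal/mol at ωB97M-V/def2-TZVP; the difference, 0.6 kcal/mol, is inside the margin; without the median shift the two values lie 1.7 kcal/mol apart; since the margin is the span's longer side, a step beyond the end nearer the median can still lie inside it.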